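Look at what sits on the reacting atoms in `Cl[C:8]#[CH:4].Cl[B:2](Cl)[Cl:6]>>Cl/[C:8](=[CH:4]/[B:2](Cl)Cl)[Cl:6]`: you see a chlorine on C8, a hydrogen on C4, and three chlorines on B2, one of them Cl6. The step drawn here, read from left to right, is a haloboration of an alkyne, boron and the halogen adding to one side over four centres. What are the two molecules on the left? One is a terminal alkyne, the other is boron trichloride, with B2 at its centre. And on the right? You have one molecule, an alkene: C8 bears two chlorines, and C4 bears its hydrogen and the boron. Which atoms surround B2 there? C4 and two chlorines. Which bonds are new? C4-B2 and C8-Cl6, so two bonds form. Which bond is gone? B2-Cl6 breaks, and Cl6 passes from B2 to C8. And the link between the carbons? C4-C8, triple in the alkyne, is drawn double in the product. Each reaction energy is taken between the separate, relaxed molecules of the two sides; electronic energies in the gas phase are used throughout; the two levels differ in how the energy is computed, not in the structures: the geometries are those of B3LYP-D3(BJ)/def2-SVP. For this step the calculation gives a reaction energy of -27.5 kcal/mol at B3LYP-D3(BJ)/def2-SVP and of -25.1 kcal/mol at B3LYP-D3(BJ)/def2-TZVP; the shift is +2.4 kcal/mol. Over 62 counted steps of this class, the shift has its median at +3.1 kcal/mol; +2.4 kcal/mol to +4.0 kcal/mol holds eight of ten; this step is among those counted and lies at the lower end of that span. As to a further step of the class, the class's rule gives that step's reaction energy at B3LYP-D3(BJ)/def2-TZVP as the one at B3LYP-D3(BJ)/def2-SVP plus 3.1 kcal/mol; 0.9 kcal/mol is the margin, as far as that span reaches from the median; the margin tells how well the one level can stand in for the other in this class, not how accurate either is. Applied to this step, the rule turns -27.5 kcal/mol into -24.4 kcal/mol (plus 3.1 kcal/mol); the calculation at B3LYP-D3(BJ)/def2-TZVP has -25.1 kcal/mol; the two values lie 0.7 kcal/mol apart, inside the margin.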